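In the reaction `Cc1ccc([C:9](=[CH2:1])/[CH:8]=[CH:2]\[CH3:5])cc1>>Cc1ccc(/[C:9]([CH3:1])=[CH:8]/[CH:2]=[CH2:5])cc1`, a para-methylphenyl group stands on C9, the internal carbon of a terminal alkene whose other end is the methylene carbon C1. C9 is joined by a single bond to C8, and C8 is doubly bonded to C2, so the reactant is a conjugated diene with C1, C9, C8 and C2 in a row. C2 carries a methyl group, C5, and H5 is one of the three hydrogens on that carbon. Across the double bond between C8 and C2, the structure is drawn with C9 and C5 cis to each other. The five carbons C1, C9, C8, C2 and C5 thus form an unbranched chain. The aryl ring hangs from this chain at C9, and the ring's own methyl group stands para to C9, bonded to no reacting atom.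

Now compare the two sides. C1 is a methylene carbon in the reactant and a methyl carbon in the product, whereas C5 is a methyl carbon in the reactant and a methylene carbon in the product. One hydrogen has therefore passed from one end of the chain to the other: H5-C5 breaks and H5-C1 forms. The double bonds shift in the same step. C5-C2 and C8-C9 each rise to a double bond, and C2-C8 and C9-C1 each drop to a single bond. The product is again a conjugated diene, now with a terminal vinyl group on C8, while C9 bears the aryl ring and the new methyl group. Reactant and product are neutral isomers, and one saddle point links them on the calculated path. How high is the barrier to this hydrogen transfer?

Energies are electronic, at B3LYP-D3(BJ)/def2-SVP; the barrier is counted from the minimum at the reactant end of the path; each number in a solvent rests on single points at the gas-phase geometries and is set against the gas phase; 0.5 kcal/mol or less counts as about the same. For the passage of H5 from C5 to C1, the calculation finds a barrier of 32.1 kcal/mol in the gas phase. In the conductor-like model acetonitrile lowers the barrier by 0.2 kcal/mol and toluene lowers it by 0.1 kcal/mol: both count as about the same as in the gas phase. In SMD acetonitrile lowers the barrier by 0.3 kcal/mol and toluene lowers it by 0.2 kcal/mol: both count as about the same as in the gas phase. For each solvent the two continuum models, the conductor-like one and SMD, give barriers within 0.5 kcal/mol of each other. Charges are IAO charges. The named atoms are the five chain carbons C1, C9, C8, C2 and C5 and the migrating hydrogen H5; at them H5-C5 breaks, H5-C1 forms, C5-C2 and C8-C9 rise to double bonds, and C2-C8 and C9-C1 drop to single bonds. At the transition state the named atoms bear about as much charge, signs aside, as at the reactant end of the path. In every 100 steps computed alike whose named atoms bear about as much charge, signs aside, at the transition state, acetonitrile in the conductor-like model lowers the barrier in 54, raises it in 13 and leaves it about the same in 33: this step belongs to the 33 with about the same barrier; in SMD acetonitrile leaves this step's barrier about the same.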